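The groups on and next to the reacting atoms can be read straight off the drawing of this step: `CO[C@@]1(C)C[C@@H:6]2[N:7]=[N:4][C@@:2]1(C)[N:8]=[N:1]2>>CO[C@@]1(C)C[CH:6]=[N:7][N:4]=[C:2]1C.[N:1]#[N:8]`. C2 carries a methyl group, and C6 carries a hydrogen in the matching place. The ring carbon bonded to C2 bears a methoxy group and a second methyl group. The ring carbon bonded to C6 is a methylene group, and it joins on to that methoxy-bearing carbon. The step drawn here, read from left to right, is a retro-Diels-Alder loss of dinitrogen from the bicyclic adduct of an azine and an alkene.

The reactant is a cage of three two-atom bridges strung between C2 and C6. One bridge is N4 and N7, joined by a double bond. Another is N8 and N1, also joined by a double bond. The third is the carbon pair just described, the methoxy-bearing carbon and the methylene group. Any two of these bridges make a six-membered ring with C2 and C6.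

Two bonds break in this step, C2-N8 and N1-C6. That cuts the bridge of N8 and N1 out of the cage, and these two nitrogens leave as dinitrogen. N8-N1 is drawn double in the reactant and triple in the free molecule.

What stays behind is one six-membered ring, made of C2, N4, N7, C6, the methylene group and the methoxy-bearing carbon. In that ring C2-N4 rises to a double bond and C6-N7 rises to a double bond, while N7-N4 drops to a single bond. The chain from C2 through N4 and N7 to C6 therefore reads double, single, double in the product.

C2 has four neighbours in the reactant and three in the product: N4, the methoxy-bearing carbon and its methyl group. C6 also goes from four neighbours to three: N7, the methylene group and its hydrogen. The methoxy group and both methyl groups stay where they are drawn, and the bonds of the carbon pair are drawn alike on both sides. The reactant has stereo marks at three carbons, C2, C6 and the methoxy-bearing carbon. The ring product has one, at the methoxy-bearing carbon.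

A bond's progress is the share made of its change in Wiberg bond order from end to end of the path; the energies, electronic, in the gas phase, at B3LYP-D3(BJ)/def2-SVP, count from the minimum at the reactant end of the path. This step's barrier is 8.8 kcal/mol and its reaction energy -36.0 kcal/mol. The saddle point has C2-N8 at 1.81 Å (bond order 0.55) and N1-C6 at 1.81 Å (bond order 0.57). 42%: so far, on the mean, the two breaking bonds have come at the saddle point; over 376 steps of the class, computed alike, the median is 39%, and the middle eight tenths run from 36% to 42%: this step lies at the upper edge of that span, within a point of its end. Cut in two at their median reaction energy, -35.3 kcal/mol, these steps stand so: the more downhill half has its saddle points at a median of 38%, the other half at 39%: within a point of each other: in this class the two halves do not part; this step is of the more downhill half. Three classes computed alike, in the order of their median reaction energies, each with that median and with the median of how far the bonds have come at its saddle points: this step's class, 376 steps: -35.3 kcal/mol, 39%; a [3,3]-sigmatropic rearrangement of an allylic imidate to an amide (the Overman type), 221 steps: -20.4 kcal/mol, 44%; a 1,3-dipolar cycloaddition of nitrous oxide to an alkene, 79 steps: +0.9 kcal/mol, 42%. Within 3 points of the median of this step's class: there lie eight of ten or more of its steps, and so much a next step of the class has to allow for. At the more reliable ωB97M-V/def2-TZVP the median reaction energy for the 1,3-dipolar cycloaddition of nitrous oxide to an alkene would be about -5 kcal/mol in place of +0.9 kcal/mol, so over half of the steps counted for it are downhill, not uphill.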